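At the reactant end of the path every bond is still the one drawn on the left of this scheme: `Fc1c(F)c(F)c([N:9]=[N+:4]=[N-:8])c(F)c1F.CC(=O)[C:2]#[CH:3]>>CC(=O)[c:2]1[n:9](-c2c(F)c(F)c(F)c(F)c2F)[n:4][n:8][cH:3]1`. The left side holds two molecules. In the azide, a chain of three nitrogens, N9, N4 and N8, is attached to a benzene ring that carries five fluorine atoms; N9 is the nitrogen bonded to that ring, N4 the central atom with the formal positive charge, and N8 the terminal atom with the formal negative charge. In the alkyne, C2 and C3 are joined by a triple bond; C2 carries the acetyl group and C3 carries a hydrogen. The step drawn here, read from left to right, is a 1,3-dipolar cycloaddition of an azide to an alkyne.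

The drawing has two bonds forming, N9-C2 and N8-C3, and none breaking. The product on the right carries a ring of five atoms, three nitrogens and two carbons. In it C2, with its acetyl group, is bonded to N9, which bears the fluorinated ring, and C3, with its hydrogen, is bonded to N8. N4 is bonded to N9 and N8, and C2 stays bonded to C3. The path runs in one stage.

Three things are open: where the transition state lies on that path, how high it stands, and how far the new bonds have come there. For what comes, unless something else is named, barriers are counted from the complex of the two partners and given in electronic energy, in the gas phase, at B3LYP-D3(BJ)/def2-SVP. Likewise, charges are IAO charges and bond orders are Wiberg bond orders in the IAO basis.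

Where on the path does the transition state lie? The transition state comes at 30% of the stretch of the path in which the bonds change. The pairs to look at there are N9 with C2 and N8 with C3: the point at 30% of the stretch of the path in which the bonds change has an electronic energy at B3LYP-D3(BJ)/def2-SVP in the gas phase of 17.3 kcal/mol above the complex of the two partners, with 2.24 Å for N9-C2 (bond order 0.23), 2.06 Å for N8-C3 (0.36). Is that transition state early or late, going by the bond orders of N9-C2 and N8-C3? Early or late is judged here by the bond orders: on average the two forming bonds have come 23% of their way at the transition state (early under 40%, late over 60%), which makes it early; the place on the way, in per cent of the stretch, is a second measure. How high is the barrier at the two levels of the calculation? The calculation gives a barrier of 17.3 kcal/mol in electronic energy above the complex of the two partners at B3LYP-D3(BJ)/def2-SVP in the gas phase. Beside it stands a barrier of 21.3 kcal/mol in electronic energy above the complex of the two partners at ωB97M-V/def2-TZVP//B3LYP-D3(BJ)/def2-SVP in the gas phase.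

Then N9-C2 and N8-C3 are again the bonds to look at: the point at 96% of the stretch of the path in which the bonds change has an electronic energy at B3LYP-D3(BJ)/def2-SVP in the gas phase of 45.4 kcal/mol below the complex of the two partners, with 1.46 Å for N9-C2 (bond order 1.12), 1.39 Å for N8-C3 (1.27). At 96% of that stretch the path is not yet at its end: the energy there lies 20.0 kcal/mol above the minimum at the product end of the path. The whole path carries a reaction energy of -65.4 kcal/mol in electronic energy between the minima at the two ends of the path at B3LYP-D3(BJ)/def2-SVP in the gas phase.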